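Exam question: on one set of structures, how far does the barrier of this step differ from level to level?

The bonds to be made and broken are read from `COC(OC)[C@@H:7]1[C:5](=O)[C:8](C)=[C:6]1C>>COC(OC)/[CH:7]=[C:6](\C)[C:8](C)=[C:5]=O`: C5-C7 breaks, and no bond forms. C5 is the carbonyl carbon of the four-membered ring, and C7 is the ring carbon that carries a hydrogen and the dimethoxymethyl group. C6 and C8 each bear a methyl group. In the open chain of the product, C5-C8 rises to a double bond, C6-C7 rises to a double bond and C8-C6 drops to a single bond.

As drawn, from left to right, this step is an electrocyclic ring opening of a cyclobutenone to a vinylketene.

The saddle point and the minima on both sides were optimised at B3LYP-D3(BJ)/def2-SVP, and each other level named here is a single point on those structures. The level is B3LYP-D3(BJ)/def2-SVP in the gas phase and the energies are given in electronic energy, unless something else is named; a barrier is counted from the reactant at its lowest located minimum. Two questions stand open. What does going from the geometry's own level to each other level do to the barrier? And what reaction energy does each level give for the step?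

Take the levels one functional after another. Start with B3LYP/6-31G(d): set against B3LYP-D3(BJ)/def2-SVP, B3LYP/6-31G(d)//B3LYP-D3(BJ)/def2-SVP raises the barrier, counted from the reactant at its lowest located minimum, by 1.2 kcal/mol, both in electronic energy in the gas phase. Then take PBE0-D3(BJ)/def2-SVP: set against B3LYP-D3(BJ)/def2-SVP, PBE0-D3(BJ)/def2-SVP//B3LYP-D3(BJ)/def2-SVP raises the barrier, counted from the reactant at its lowest located minimum, by 2.9 kcal/mol, both in electronic energy in the gas phase. The remaining two levels share one basis set. For the first of them, set against B3LYP-D3(BJ)/def2-SVP, M06-2X/def2-TZVP//B3LYP-D3(BJ)/def2-SVP raises the barrier, counted from the reactant at its lowest located minimum, by 1.1 kcal/mol, both in electronic energy in the gas phase. For the second, set against B3LYP-D3(BJ)/def2-SVP, ωB97M-V/def2-TZVP//B3LYP-D3(BJ)/def2-SVP raises the barrier, counted from the reactant at its lowest located minimum, by 2.2 kcal/mol, both in electronic energy in the gas phase.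

Now the barriers themselves, in the same sequence. The geometry's own level opens it with a 27.7 kcal/mol barrier at B3LYP-D3(BJ)/def2-SVP in the gas phase, in electronic energy, above the reactant at its lowest located minimum. Next comes a 28.9 kcal/mol barrier at B3LYP/6-31G(d)//B3LYP-D3(BJ)/def2-SVP in the gas phase, in electronic energy, above the reactant at its lowest located minimum. The same saddle point then carries a 30.6 kcal/mol barrier at PBE0-D3(BJ)/def2-SVP//B3LYP-D3(BJ)/def2-SVP in the gas phase, in electronic energy, above the reactant at its lowest located minimum. The pair that shares a basis set begins with a 28.8 kcal/mol barrier at M06-2X/def2-TZVP//B3LYP-D3(BJ)/def2-SVP in the gas phase, in electronic energy, above the reactant at its lowest located minimum. It closes with a 29.9 kcal/mol barrier at ωB97M-V/def2-TZVP//B3LYP-D3(BJ)/def2-SVP in the gas phase, in electronic energy, above the reactant at its lowest located minimum.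

The reaction energies remain, and they run through the levels in the same sequence. The step starts from a reaction energy of 6.6 kcal/mol at B3LYP-D3(BJ)/def2-SVP in the gas phase, in electronic energy, between the reactant and the product, each at its lowest located minimum. Next stands a reaction energy of 7.9 kcal/mol at B3LYP/6-31G(d)//B3LYP-D3(BJ)/def2-SVP in the gas phase, in electronic energy, between the reactant and the product, each at its lowest located minimum. The calculation continues with a reaction energy of 11.7 kcal/mol at PBE0-D3(BJ)/def2-SVP//B3LYP-D3(BJ)/def2-SVP in the gas phase, in electronic energy, between the reactant and the product, each at its lowest located minimum. The pair comes in with a reaction energy of 4.5 kcal/mol at M06-2X/def2-TZVP//B3LYP-D3(BJ)/def2-SVP in the gas phase, in electronic energy, between the reactant and the product, each at its lowest located minimum. The sequence ends on a reaction energy of 7.6 kcal/mol at ωB97M-V/def2-TZVP//B3LYP-D3(BJ)/def2-SVP in the gas phase, in electronic energy, between the reactant and the product, each at its lowest located minimum.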